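Structures first, in `COC/[CH:4]=[CH:8]/[CH:6]=[CH2:9].O=C[C:7](F)=[CH2:1]>>COC[C@H:4]1[CH:8]=[CH:6][CH2:9][C@:7](F)(C=O)[CH2:1]1`: C4 carries a methoxymethyl group and C9 is a bare methylene end of the diene, with C8 and C6 between them. On the other partner, C7 carries both a fluorine and a formyl group, and its double bond runs to C1, a methylene end.

As drawn, from left to right, this step is a Diels-Alder reaction.

Two bonds form, C9-C7 and C4-C1. C6-C8 rises to a double bond, while C8-C4, C9-C6 and C7-C1 each drop to a single bond. The transition state looked at here is exo, with a ring of six reacting atoms and with the formyl group s-cis to the C7-C1 double bond.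

The forecaster reasoned that the formyl group and the fluorine on C7 would make the alkene a good partner for this diene. It expected the methoxymethyl group on C4 to donate only weakly. The forecaster expected some cost at the transition state from the new quaternary carbon at C7. For the reaction energy the forecaster reasoned that trading pi bonds for sigma bonds should be strongly downhill. It expected the fluorine on a saturated carbon to help slightly. It also expected the quaternary centre and the new ring to carry a penalty.

Now for the height of the climb. What follows is electronic energy at ωB97M-V/def2-TZVP on geometries from B3LYP-D3(BJ)/def2-SVP in the gas phase, with each barrier counted from the separated molecules, wherever nothing else is named. The climb to the saddle point comes to a 16.3 kcal/mol barrier at ωB97M-V/def2-TZVP//B3LYP-D3(BJ)/def2-SVP in the gas phase, in electronic energy, above the separated molecules. The blind forecast of 20.0 kcal/mol for the barrier in electronic energy above the separated molecules at ωB97M-V/def2-TZVP//B3LYP-D3(BJ)/def2-SVP in the gas phase came out 3.7 kcal/mol too high.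

Same saddle point, other kinds of energy. Zero-point energy comes in first, giving an 18.2 kcal/mol barrier at ωB97M-V/def2-TZVP//B3LYP-D3(BJ)/def2-SVP in the gas phase, in electronic energy with zero-point energy, above the separated molecules. Enthalpy comes next, with a 17.4 kcal/mol barrier at ωB97M-V/def2-TZVP//B3LYP-D3(BJ)/def2-SVP in the gas phase, in enthalpy, above the separated molecules. Free energy then brings a 31.7 kcal/mol barrier at ωB97M-V/def2-TZVP//B3LYP-D3(BJ)/def2-SVP in the gas phase, in free energy (harmonic, 1 atm), above the separated molecules. Treating the low modes differently gives a 32.2 kcal/mol barrier at ωB97M-V/def2-TZVP//B3LYP-D3(BJ)/def2-SVP in the gas phase, in free energy (low modes after Grimme, 1 atm), above the separated molecules.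

The standard state is the reference concentration assigned to every species in a free energy, and for dissolved molecules it is a set molarity. On that footing the step comes to a 29.8 kcal/mol barrier at ωB97M-V/def2-TZVP//B3LYP-D3(BJ)/def2-SVP in the gas phase, in free energy (harmonic, 1 M), above the separated molecules. With the low modes treated as before, the figure is a 30.3 kcal/mol barrier at ωB97M-V/def2-TZVP//B3LYP-D3(BJ)/def2-SVP in the gas phase, in free energy (low modes after Grimme, 1 M), above the separated molecules.

Next, keep the structures and change the method. One set of structures, the saddle point and the minima on both sides as optimised at B3LYP-D3(BJ)/def2-SVP, gives a barrier in electronic energy above the separated molecules in the gas phase of 9.0 kcal/mol at B3LYP-D3(BJ)/def2-SVP, 8.6 kcal/mol at B3LYP-D3(BJ)/6-31G(d), 13.1 kcal/mol at M06-2X/6-311+G(d,p), 15.4 kcal/mol at ωB97X-D/6-311+G(d,p) and 16.3 kcal/mol at ωB97M-V/def2-TZVP. Starting with the basis set, from B3LYP-D3(BJ)/def2-SVP to B3LYP-D3(BJ)/6-31G(d)//B3LYP-D3(BJ)/def2-SVP the barrier, counted from the separated molecules, moves by 0.4 kcal/mol: the two values count as about the same; both barriers are in electronic energy in the gas phase. Turning to the functional, from B3LYP-D3(BJ)/def2-SVP to M06-2X/6-311+G(d,p)//B3LYP-D3(BJ)/def2-SVP the barrier, counted from the separated molecules, rises by 4.1 kcal/mol; both barriers are in electronic energy in the gas phase. In the same comparison, from B3LYP-D3(BJ)/def2-SVP to ωB97X-D/6-311+G(d,p)//B3LYP-D3(BJ)/def2-SVP the barrier, counted from the separated molecules, rises by 6.4 kcal/mol; both barriers are in electronic energy in the gas phase.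

Finally, where the step leads. The step has a -48.2 kcal/mol reaction energy at ωB97M-V/def2-TZVP//B3LYP-D3(BJ)/def2-SVP in the gas phase, in electronic energy, between the separate, relaxed molecules of the two sides. For the overall energy change, the blind forecast of -42.0 kcal/mol for the reaction energy in electronic energy between the separate, relaxed molecules of the two sides at ωB97M-V/def2-TZVP//B3LYP-D3(BJ)/def2-SVP in the gas phase came out 6.2 kcal/mol too high. The path shows a -42.5 kcal/mol reaction energy at ωB97M-V/def2-TZVP//B3LYP-D3(BJ)/def2-SVP in the gas phase, in electronic energy, between the minima at the two ends of the path. The geometry's own method gives a -37.4 kcal/mol reaction energy at B3LYP-D3(BJ)/def2-SVP in the gas phase, in electronic energy, between the minima at the two ends of the path.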